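`[H]/N=[C:6](/[N:2](C)[C:9]#C)[N:4](C)C`

Three nitrogens sit on C6 in the reactant: N2 with a methyl group and an ethynyl group attached through C9, N4 with two methyl groups, and a third nitrogen, unlabelled, that carries one hydrogen and is double-bonded to C6. The whole step, labelled: `[H]/N=[C:6](/[N:2](C)[C:9]#C)[N:4](C)C>>C[N:2]=[C:6]=N.C#[C:9][N:4](C)C`. The steps classed with this one are steps that start from one molecule, taken from a public data set and computed anew; they share one pattern of bonds with it: a carbon-nitrogen bond forms, two carbon-nitrogen bonds break and a carbon-nitrogen single bond becomes a double bond. The class takes in which changing bonds share an atom and leaves out all else in a structure; in size the members go up to 10 non-hydrogen atoms. One molecule goes in, a guanidine with an ethynyl group on one nitrogen, and two molecules come out. C9, the ethynyl carbon on N2, is the atom that moves across: N2-C9 breaks and N4-C9 forms. N4-C6 breaks, and N2-C6 rises to a double bond. At the saddle point the reacting atoms N2, C6, N4 and C9 form a ring of four atoms. New in one product, a carbodiimide: C6 bears two double bonds, one to N2 and one to the nitrogen with the hydrogen, and beyond C6, N2 bears the methyl group alone. New in the other, an ynamine: N4 now bears the ethynyl group through C9, beside its two methyl groups. Electronic energies in the gas phase, barriers from the minimum at the reactant end of the path; both levels on geometries from B3LYP-D3(BJ)/def2-SVP. This step's barrier reads 59.4 kcal/mol at B3LYP/def2-SVP and 58.5 kcal/mol at B3LYP-D3(BJ)/def2-SVP, a move by -0.9 kcal/mol. Eight of ten of the 162 steps of its class computed alike show a move between -1.6 kcal/mol and +0.2 kcal/mol, with a median of -0.7 kcal/mol: this step lies inside that span. The class moves by -0.7 kcal/mol in the median, by less than its allowance; on a single step the median may help or not; for a next step of this class computed alike, add the class's median to its barrier at B3LYP/def2-SVP and allow 0.9 kcal/mol either way for the barrier at B3LYP-D3(BJ)/def2-SVP: the sum lay that near in eight of ten or more of the steps counted. With nothing added this step's barrier at B3LYP/def2-SVP lies 0.9 kcal/mol from the one at B3LYP-D3(BJ)/def2-SVP; the class's median brings it to 58.7 kcal/mol, which is 0.2 kcal/mol off: within the allowance. This step is itself among the 162 steps counted.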